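`C[C@@]1(c2ccccc2)C[C@@H:1]2[C:7](=O)[O:3][C@H:4]1[CH:9]=[CH:6]2>>O=[C:7]=[O:3].C[C@@]1(c2ccccc2)C[CH:1]=[CH:6][CH:9]=[CH:4]1`

`CC(C)[C@@]1(C)C[C@H:1]2[C:7](=O)[O:3][C@@H:4]1[CH:9]=[CH:6]2>>O=[C:7]=[O:3].CC(C)[C@@]1(C)C[CH:1]=[CH:6][CH:9]=[CH:4]1`

Taken from left to right as drawn, each of the two reactions is a retro-Diels-Alder loss of carbon dioxide from the bicyclic adduct of a 2-pyrone and an alkene.

The phenyl member and the isopropyl member share one skeleton and one set of bond changes. On the left-hand side of each stands a single bicyclic molecule, in which three two-atom bridges link the bridgehead carbons C1 and C4. One bridge is the carbonyl carbon C7 with the ring oxygen O3, C7 being bonded to C1 and O3 to C4. The second is the double bond C6-C9, with C6 bonded to C1 and C9 to C4. The third consists of a methylene carbon on C1 and a quaternary carbon on C4. On the right-hand side of each stand two molecules: carbon dioxide, which holds C7 and O3, and a cyclohexadiene, whose six-membered ring holds C1, C6, C9, C4, the methylene carbon and the quaternary carbon. C1-C7 and C4-O3 break. C1-C6, C9-C4 and O3-C7 each rise to a double bond, and C6-C9 drops to a single bond. The one group that is changed stands on the quaternary carbon, beside a methyl group: phenyl in the phenyl member, isopropyl in the isopropyl member. On the left-hand side, that group sits next to C4, on the carbon bonded to C4, and the methylene carbon separates its carbon from C1. On the right-hand side, it stands on the cyclohexadiene, in the same position next to C4, which is now an end of the diene.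

At neither level is a structure relaxed again: reactants and products stand as optimised at B3LYP-D3(BJ)/def2-SVP; reaction energies are ranked with their signs, the more negative being the lower, and not ranked at 1.0 kcal/mol or less apart; neither the kind of energy nor the medium changes: each number is an electronic reaction energy in the gas phase; right-hand side less left-hand side, taken between the separate, relaxed molecules of the two sides: that is either member's reaction energy.

The phenyl member has a reaction energy of -4.4 kcal/mol at B3LYP-D3(BJ)/def2-SVP, the isopropyl member one of -3.2 kcal/mol: a difference of 1.2 kcal/mol, and the phenyl member lies lower.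

Taken at ωB97M-V/def2-TZVP, the reaction energy is -3.1 kcal/mol in the phenyl member's case and -1.4 kcal/mol in the isopropyl member's; the phenyl member's reaction energy is the lower of the two, by 1.7 kcal/mol.

Subtracting the phenyl member's reaction energy from the isopropyl member's gives the energy of a formal exchange: the isopropyl member's reaction forwards, the phenyl member's backwards.

From B3LYP-D3(BJ)/def2-SVP to ωB97M-V/def2-TZVP, +1.3 kcal/mol is the shift of the phenyl member's reaction energy and +1.8 kcal/mol that of the isopropyl member's; the difference was +1.2 kcal/mol and becomes +1.7 kcal/mol: a change of 0.5 kcal/mol.

For this class the count runs over 115 pairs, which draw on 117 reactions: a reaction energy shifts by 1.4 kcal/mol in the median, a difference by 0.4 kcal/mol (sizes only); eight in ten differences change by 0.7 kcal/mol at most; 53 pairs can be ranked at B3LYP-D3(BJ)/def2-SVP, and at ωB97M-V/def2-TZVP the ranking is unchanged in 46, reversed in none and lost, as too close, in 7; the pairs counted for the class include this pair.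

If a pair is a new one of this class, estimate the difference at ωB97M-V/def2-TZVP by the one at B3LYP-D3(BJ)/def2-SVP; eight times out of ten the two lie within 0.7 kcal/mol; of the 53 ranked pairs the ranking survives in 46; one reaction energy alone shifts by 1.4 kcal/mol in the median, at least double the 0.4 kcal/mol of a difference; the 0.7 kcal/mol reflects how the differences scatter, not how accurate either level is.

In this pair the difference changes by 0.5 kcal/mol, within the rule's 0.7 kcal/mol; the phenyl member stays the lower member, at B3LYP-D3(BJ)/def2-SVP and at ωB97M-V/def2-TZVP.

How often such an estimate holds was counted on some computed cases of the class; for further cases it may hold less often.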